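The forecaster could see the two drawn molecules, the list of bonds that change, and the method to be used; it could see no energy, no length and no bond order. The whole step is `O=[C:4]=[NH:5].C=[CH:7][C:2](C)(N)[OH:9]>>C=[CH:7][C:4](=O)[NH2:5].C[C:2](N)=[O:9]`. To fix the names, partner A is `C=[CH:7][C:2](C)(N)[OH:9]`, which bears H9, C2, C7 and O9, and partner B is `[NH:5]=[C:4]=O`, which bears C4 and N5. Read off the drawing, C4-C7 forms and N5-H9 forms, while C2-C7 breaks and O9-H9 breaks. The vinyl carbon C7 and the hydroxyl hydrogen H9 are both handed from one molecule to the other, and two amides are left. The reacting atoms make a ring of six at the transition state.

The forecaster reasoned that C2 should be keen to expel a substituent and become a carbonyl carbon, since it carries both a hydroxyl and an amino group. It thought the amino lone pair would help push the vinyl group out. It expected C4 to accept the incoming carbon readily and N5 to take up the proton readily. The forecaster argued that cutting a carbon-carbon single bond inside a cyclic arrangement should still be costly, so that the barrier would be set by the carbon migration and not by the proton. The breaking carbon-carbon bond was expected to be clearly stretched at the saddle point, and the forming one was expected to be longer still. The forecaster judged that making and breaking would both be partly done, and that the energy released would pull the saddle point only slightly toward the starting side, so it guessed a central transition state.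

Now to the optimised saddle point, geometry first. For the new carbon-carbon bond the structure has C4-C7 measuring 1.74 Å at the transition state, against C4-C7 measuring 1.50 Å at the product end of the path. The blind forecast of 2.20 Å for C4-C7 at the transition state came out 0.46 Å too long. The old carbon-carbon bond appears as C2-C7 measuring 1.85 Å, starting from C2-C7 measuring 1.52 Å at the reactant end of the path. On this second length, the blind forecast of 2.05 Å for C2-C7 at the transition state came out 0.20 Å too long. The hydrogen is found with O9-H9 measuring 1.05 Å and N5-H9 measuring 1.53 Å.

The next question is the cost of reaching this point. As convention, the level is M06-2X/def2-TZVP//B3LYP-D3(BJ)/def2-SVP in the gas phase and the energies are given in electronic energy, unless something else is named; a barrier is counted from the separated molecules. Splitting the cost between the two molecules, the calculation finds an electronic distortion energy of partner A of 44.4 kcal/mol at B3LYP-D3(BJ)/def2-SVP in the gas phase and an electronic distortion energy of partner B of 42.0 kcal/mol at B3LYP-D3(BJ)/def2-SVP in the gas phase. Set against these is an electronic interaction energy of -47.9 kcal/mol between the two distorted partners at the transition state at B3LYP-D3(BJ)/def2-SVP in the gas phase. The climb itself comes out as a barrier in electronic energy above the separated molecules at M06-2X/def2-TZVP//B3LYP-D3(BJ)/def2-SVP in the gas phase that comes to 48.1 kcal/mol. As to the height, the blind forecast of 35.0 kcal/mol for the barrier in electronic energy above the separated molecules at M06-2X/def2-TZVP//B3LYP-D3(BJ)/def2-SVP in the gas phase came out 13.1 kcal/mol too low.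

What remains is where on the path the saddle point lies. For this, the bond orders are of Wiberg's kind, in the IAO basis and the charges are IAO charges, at B3LYP-D3(BJ)/def2-SVP. Bond by bond, C4-C7 has covered 62% of the way to its product bond order at the transition state, and C2-C7 has covered 41% of the way to its product bond order. For the hydrogen, O9-H9 has covered 27% of the way to its product bond order, and N5-H9 has covered 26% of the way to its product bond order. Over the set, on average the four forming and breaking bonds stand at 39% of their change in bond order. Regarding position, the blind forecast that the transition state would be central does not hold: the transition state is early.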